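Note to self, start with what sits at the reacting carbons, as drawn: `C[C:3]1=[CH:4][CH2:11][CH:8]=[C:5](c2cccc(F)c2)[CH2:9]1>>C[c:3]1[cH:4][cH:11][cH:8][c:5](-c2cccc(F)c2)[cH:9]1.[H][H]`. As drawn, from left to right, this step is a loss of dihydrogen from a cyclohexa-1,4-diene to an arene. The reactant is a six-membered carbon ring with two ring double bonds, C3-C4 and C5-C8, and a methylene carbon in each of the two gaps between them. C9 is one methylene carbon, and its neighbours are the substituted ones: C3 bears a methyl group, and C5 bears a fluorophenyl group with its fluorine meta to the bond joining the two rings. C11 is the other methylene carbon, straight across the ring from C9, and its neighbours C4 and C8 each carry one hydrogen and no group. H9 is one of the two hydrogens on C9, H11 one of the two on C11. C9-H9 breaks, C11-H11 breaks, and the new bond H11-H9 forms, which gives the dihydrogen on the product side. What is new in the other product is a benzene ring, with a single hydrogen left on each of C9 and C11. C11-C4, C11-C8, C3-C9 and C9-C5 gain double-bond character, while C4-C3 and C5-C8, drawn double in the reactant, become bonds of that ring. Geometries from B3LYP-D3(BJ)/def2-SVP; on them electronic energies in the gas phase, barriers from the reactant at its lowest located minimum. 46.3 kcal/mol at B3LYP-D3(BJ)/def2-SVP, 46.6 kcal/mol at B3LYP-D3(BJ)/def2-TZVP: this step's barrier moves by +0.3 kcal/mol between the two. For that change the class's median is +0.4 kcal/mol over 100 steps computed alike; eight of ten lie between +0.2 kcal/mol and +0.6 kcal/mol; this step lies inside that span. For a next step computed alike expect the barrier at B3LYP-D3(BJ)/def2-TZVP within 0.2 kcal/mol of its barrier at B3LYP-D3(BJ)/def2-SVP plus the class's median: eight of ten or more of the counted steps lay inside. Taken as it is, this step's barrier at B3LYP-D3(BJ)/def2-SVP misses the one at B3LYP-D3(BJ)/def2-TZVP by 0.3 kcal/mol; once the median is added the distance is 0.1 kcal/mol (the sum: 46.7 kcal/mol): within the allowance. This step is one of the 100 steps counted.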